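In `FC(F)[N+:9]([BH3-:7])=[CH2:8]>>FC(F)[N:9]([BH2:7])[CH3:8]`, H7-C8 has to be made and B7-H7 has to be broken. The step drawn here, read from left to right, is a hydride shift from boron to carbon in the Lewis adduct of a borane and an imine. The step starts from the Lewis adduct of the borane and the imine, and the B-N bond stays; the saddle point and the path are computed here for that adduct alone, in the gas phase. In the reactant, B7 carries three hydrogens, H7 among them, and a formal negative charge, and it is bonded to N9, which bears the formal positive charge. N9 also holds a difluoromethyl group, whose carbon has two fluorines and one hydrogen, and it is doubly bonded to C8, a methylene carbon with two hydrogens. C8-N9 drops to a single bond in the same step. In the product, C8 is a methyl carbon with three hydrogens, the former H7 among them, B7 has two hydrogens, and N9 has three single bonds, to B7, C8 and the difluoromethyl carbon; neither B7 nor N9 carries a formal charge. Every structure stays as optimised in the gas phase; a solvent model changes the energy alone; barriers are told in electronic energy, at B3LYP-D3(BJ)/def2-SVP; each barrier stands above the reactant at its lowest located minimum. This step's barrier stands at 24.3 kcal/mol in the gas phase and at 26.6 kcal/mol in a conductor-like polarizable continuum model of acetonitrile, and the shift is +2.3 kcal/mol. In the class as counted, 108 steps, eight of ten shifts lie from +1.9 kcal/mol to +3.3 kcal/mol, around a median of +2.7 kcal/mol; this step, itself counted, lies within that span. When a further step of the class is taken up, the class's rule gives that step's barrier in the conductor-like model of acetonitrile as the one in the gas phase plus 2.7 kcal/mol, in most cases within 0.8 kcal/mol, the farthest that the span runs from its median; no error of a continuum model is in that margin, only the spread of the shift. Taking this step as the case, 24.3 kcal/mol plus 2.7 kcal/mol is 27.0 kcal/mol; the barrier computed in the conductor-like model of acetonitrile is 26.6 kcal/mol; the two lie 0.4 kcal/mol apart, inside the margin; without the 2.7 kcal/mol of the rule the gap is 2.3 kcal/mol.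

How often such an estimate holds was counted on some computed cases of the class; for further cases it may hold less often.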